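The two reactions are `O=[S:1]1(=O)[CH2:8][CH:9]=[C:4](F)[C@H:7]1c1ccccc1>>O=[S:1]=O.F/[C:4]([CH:9]=[CH2:8])=[CH:7]/c1ccccc1` and `O=[S:1]1(=O)[CH2:8][CH:9]=[C:4](c2ncco2)[C@@H:7]1c1ccccc1>>O=[S:1]=O.c1ccc(/[CH:7]=[C:4](/c2ncco2)[CH:9]=[CH2:8])cc1`.

The pair shown is made of two reactions of a single class: each time, from left to right as drawn, a cheletropic loss of sulfur dioxide from a 3-sulfolene to a diene.

Apart from the opposite hands drawn at C7, the single change between the two structures is the group on C4: a fluorine atom in the fluoro member, and in the oxazol-2-yl member an oxazol-2-yl group, bonded through the ring carbon that stands between its nitrogen and its oxygen. The hand is arbitrary: each sulfolene and its own mirror image give the same products with the same reaction energy. On the left-hand side of each reaction stands one molecule, a five-membered ring of S1, C8, C9, C4 and C7. In it, S1 carries two oxygen atoms, C7 carries a phenyl group and a hydrogen, and C9 and C4 share a double bond. On the right-hand side stand two molecules: sulfur dioxide, made of S1 and its two oxygen atoms, and an open-chain diene running from C8 through C9 and C4 to C7, with the phenyl group on C7. For both members, the bonds C8-S1 and C7-S1 are gone on the right-hand side. The right-hand side draws C8-C9 and C4-C7 as double bonds, where the left-hand side has single bonds; C9-C4, double on the left, is single on the right. On the left-hand side the changed group stands on C4, an atom of the bonds C9-C4 and C4-C7, next to C7, which bears one of the two bonds to S1. On the right-hand side the group stands on C4 as well, an inner atom of the diene, between the C4-C7 double bond and the C9-C4 single bond.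

A reaction energy is, for both members, the difference between the separate, relaxed molecules of the two sides, left-hand side subtracted from right-hand side; two reaction energies within 1.0 kcal/mol of each other are too close to call; otherwise the more negative one is named as the lower; the structures of reactants and products were optimised once, at B3LYP-D3(BJ)/def2-SVP, and their harmonic frequencies come from that level too; neither the level nor the medium changes: each number is a reaction energy at B3LYP-D3(BJ)/def2-SVP in the gas phase; in the zero-point-corrected energy each molecule's electronic energy is raised by the zero-point energy of its harmonic vibrations.

In electronic energy the reaction energy of the fluoro member is 3.9 kcal/mol and that of the oxazol-2-yl member 9.2 kcal/mol; the fluoro member's reaction energy is the lower of the two, by 5.3 kcal/mol.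

In the zero-point-corrected energy the fluoro member shows a reaction energy of 0.6 kcal/mol, the oxazol-2-yl member one of 6.1 kcal/mol: a difference of 5.5 kcal/mol, and the fluoro member lies lower.

The difference, the oxazol-2-yl member's reaction energy less the fluoro member's, is what a formal exchange would cost or give: the oxazol-2-yl member's reaction forwards together with the fluoro member's backwards.

The step from electronic energy to the zero-point-corrected energy changes the reaction energy of the fluoro member by -3.3 kcal/mol and that of the oxazol-2-yl member by -3.1 kcal/mol; with its sign, the difference is +5.3 kcal/mol before and +5.5 kcal/mol after the change, 0.2 kcal/mol apart.

From 286 reactions of this class 406 pairs were formed and counted: a pair's difference changes by a median of 0.2 kcal/mol, against 3.5 kcal/mol for a reaction energy alone, both as sizes; in eight pairs out of ten the change is 0.3 kcal/mol or less; of 299 pairs with a lower member in electronic energy, that member is still the lower in the zero-point-corrected energy in 292, the other one in none, and the call is too close in 7; this pair is one of the pairs counted for the class.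

In the case of one more pair from this class, take the difference as it stands in electronic energy and use that value in the zero-point-corrected energy: eight pairs out of ten stay within 0.3 kcal/mol; the ranking is kept in 292 of 299 ranked pairs; single reaction energies are shifted at least twice as much, 3.5 kcal/mol against 0.2 kcal/mol in the median; what is measured is the change of the kind of energy, not the error of the harmonic treatment.

This pair: a change of 0.2 kcal/mol in the difference, within the 0.3 kcal/mol that covers eight pairs in ten; the ranking is the same both times: the fluoro member lies lower in electronic energy and in the zero-point-corrected energy.

How often such an estimate holds was counted on some computed cases of the class; for further cases it may hold less often.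

On the same geometries the more reliable ωB97M-V/def2-TZVP gives electronic reaction energies of +13.2 kcal/mol for the fluoro member and +18.6 kcal/mol for the oxazol-2-yl member.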